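Look at the two structures with me, and begin where the forecaster began. The forecaster thought at once of a hydrogen hopping from one carbon to its neighbour. What can you read off the drawing yourself? The reactant `O=C1NC[CH:8]=[CH:9]1` is a five-membered ring holding a carbonyl group, a nitrogen, a methylene group and a carbon-carbon double bond. H9 sits on C9, the ring carbon next to the carbonyl carbon. C8 is the other carbon of the double bond. In the product `[O-]C1=[C+:9][CH2:8]CN1` the same hydrogen is found on C8. C9-H9 breaks. C8-H9 forms. The three atoms C8, C9 and H9 make up a three-membered ring at the transition state.

How did the forecaster go on from there? The forecaster pictured C9 in the product as a carbene-like centre with only two neighbours. It reasoned that the nitrogen and the oxygen would soften that centre somewhat. The forecaster held that the product should still lie high above an ordinary conjugated alkene. It reasoned that the way back from such a product would cost next to nothing. The forecaster concluded that the forward barrier would be set essentially by the cost of making the product. Where should the transition state then lie? The forecaster expected it late on the path, looking like the product. It expected the contact of H9 with C8 to be already fairly short, and it expected the bond from H9 to C9 to be clearly stretched.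

Now to the calculation, geometry before energy. You start from a C9-H9 distance of 1.09 Å at the reactant end of the path. At the saddle point the calculation gives lengths of 1.21 Å for C8-H9 and 1.47 Å for C9-H9 at the transition state. Where does the new bond end up? The calculation gives a C8-H9 distance of 1.12 Å at the product end of the path.

How far have the bonds changed at that point? A word on definitions: bond orders are Wiberg bond orders in the IAO basis and charges are IAO charges, at B3LYP-D3(BJ)/def2-SVP. The calculation finds a bond order of 0.62 for C8-H9 at the transition state and a bond order of 0.30 for C9-H9. Between the two carbons it finds a bond order of 1.37 for C8-C9. By this count, the two forming and breaking bonds have made 74% of their change in bond order on average. As for the shape of the path, along the path the bonds change in one stage.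

Now you need energies, and a convention for them: what follows is electronic energy at ωB97M-V/def2-TZVP on geometries from B3LYP-D3(BJ)/def2-SVP in the gas phase wherever nothing else is named, with each barrier counted from the minimum at the reactant end of the path. The calculation gives a 78.9 kcal/mol barrier in electronic energy above the minimum at the reactant end of the path at ωB97M-V/def2-TZVP//B3LYP-D3(BJ)/def2-SVP in the gas phase. For the whole step it gives a reaction energy of 78.7 kcal/mol in electronic energy between the minima at the two ends of the path at ωB97M-V/def2-TZVP//B3LYP-D3(BJ)/def2-SVP in the gas phase.

What became of each guess? Take them one at a time. On the height of the climb, the blind forecast of 68.0 kcal/mol for the barrier in electronic energy above the minimum at the reactant end of the path at ωB97M-V/def2-TZVP//B3LYP-D3(BJ)/def2-SVP in the gas phase came out 10.9 kcal/mol too low. On the place of the saddle point, the blind forecast that the transition state would be late holds: the transition state is late. On the new bond, the blind forecast of 1.28 Å for C8-H9 at the transition state came out 0.07 Å too long, which counts as a hit. On the old bond, the forecast of 1.42 Å for C9-H9 came out 0.05 Å too short, which counts as a hit.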